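How high is the barrier to turning this ring? Good question, and the best way to begin is with the drawing, before any energy. Here is the molecule: `O(C)c1c[c:2]([c:1]([cH:4]c1)-[c:8]1[n:9]c2n(c(nc2C)C(CC)CC)c[c:6]1[CH3:3])[CH3:5]`. Both geometries and energies are those of a neural network potential, OrbMol v2. The moving part is C1-C8, the single bond that links a benzene ring to a fused pair of rings. The benzene ring carries a methoxy group opposite C1. In the fused pair, an imidazole ring shares a nitrogen and a carbon with a pyrimidine ring, and the imidazole ring bears a methyl group and a branched pentyl group attached through its central carbon. C8 sits in the pyrimidine ring between C6 and N9, and C1 sits in the benzene ring between C2 and C4. No bond forms or breaks: this is the passage of two joined aromatic rings through a common plane. Those four flanking atoms are the ones to watch as the rings turn. Around C1-C8, C4 bears a hydrogen, C2 bears a methyl group, N9 is bare and C6 bears a methyl group. Going through the plane brings C2 past N9 and C4 past C6.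

The drawing leaves some questions open. How far apart do the ring planes sit at the start? Which passing contact comes tightest? Does the bond C1-C8 stretch at the top, and does the angle at C8 bend? Do the start and the end lie level?

Now we can follow the shape along the path. The twist of one ring against the other is about 65° at the start, 0° at the saddle point and about 65° at the end. At the saddle point the torsion C2-C1-C8-C6 comes to 180°. Where C2 passes N9, H5···N9 closes to 2.46 Å at the transition state. Where C4 passes C6, H4···H3 closes to 1.96 Å in the transition state. At the saddle point C1-C8 is 1.50 Å; it is 1.49 Å at the start and 1.49 Å at the end. The angle C1-C8-N9 reads 115° in the transition state, against 117° at the start and 117° at the end. The potential stands in for ωB97M-V with def2-TZVPD. With the shape in hand, we turn to the energies. Counting starts at the starting minimum, in gas-phase electronic energy. The answer to your question is a barrier of 8.7 kcal/mol. The path began from a single starting conformer. End minus start comes to 0.0 kcal/mol, and the two count as level. The passage with C2 facing C6 was not computed.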